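`C/[N:7]=[N:6]/[NH:4][CH2:8]C`

One bond has to be made and one has to be broken: C8-N6 forms and C8-N4 breaks, in the reaction `C/[N:7]=[N:6]/[NH:4][CH2:8]C>>C/[N:7]=[N+:6](/[NH-:4])[CH2:8]C`. The reactant, `C/[N:7]=[N:6]/[NH:4][CH2:8]C`, is an open chain of three nitrogen atoms, N4, N6 and N7, with no ring anywhere. N4 carries one hydrogen and the ethyl group, attached through its methylene carbon C8. N7 carries a methyl group, and N6, the middle nitrogen, carries no substituent at all. The drawn reactant has no formal charges. In the product, `C/[N:7]=[N+:6](/[NH-:4])[CH2:8]C`, the ethyl group stands on N6, so the methylene carbon has moved from one nitrogen to its neighbour in the chain. N4 keeps its hydrogen and bears a formal negative charge. N6, now bonded to N4, N7 and C8, bears a formal positive charge. N4 and N6 stay directly bonded to each other in both structures, and the methyl group stays on N7. C8 is the one atom that stands in both bonds that are made and broken. The drawn structures give the atoms and their partners; they leave open the height of the climb and the place of the saddle point on the path.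

To put energies on this shift, energies are given in electronic energy at B3LYP-D3(BJ)/def2-SVP in the gas phase, unless something else is named, and a barrier is counted from the minimum at the reactant end of the path, and bond orders are Wiberg bond orders in the IAO basis. The path runs in one stage. The atom to watch is C8, through its distances to N6 and N4: at 2% of the stretch of the path in which the bonds change the electronic energy at B3LYP-D3(BJ)/def2-SVP in the gas phase is 25.9 kcal/mol above the minimum at the reactant end of the path, with C8-N6 at 2.16 Å (bond order 0.03), C8-N4 at 1.62 Å (0.91). Attention stays on C8 and its distances to N6 and N4: at 50% of that stretch the energy is 76.4 kcal/mol, with C8-N6 at 2.02 Å (bond order 0.34), C8-N4 at 2.12 Å (0.38). At 50% of that stretch the path is not yet at its end: the energy there lies 56.4 kcal/mol above the minimum at the product end of the path. The step as a whole carries a reaction energy of 20.0 kcal/mol in electronic energy between the minima at the two ends of the path at B3LYP-D3(BJ)/def2-SVP in the gas phase.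

How high is the barrier? The calculation gives a 76.5 kcal/mol barrier in electronic energy above the minimum at the reactant end of the path at B3LYP-D3(BJ)/def2-SVP in the gas phase, and beside it stands a 78.2 kcal/mol barrier in electronic energy above the minimum at the reactant end of the path at ωB97M-V/def2-TZVP//B3LYP-D3(BJ)/def2-SVP in the gas phase. Where does the transition state lie? The transition state lies at 51% of the stretch of the path in which the bonds change. Judged by how far the bond changes have come, the transition state is central.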